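`C[N@+:7]1(C#N)[CH-:1][C@H:4]1C(N)=O`

Student: Which bonds change in this step, and what can I say about its barrier?

Tutor: The bonds change in a ring of three atoms at the saddle point, the reacting atoms N7, C1 and C4. Let us read the step as drawn: `C[N@+:7]1(C#N)[CH-:1][C@H:4]1C(N)=O>>C[N:7](C#N)/[CH:1]=[CH:4]\C(N)=O`.

What changes in this step is this: a carbon-nitrogen bond breaks and a carbon-carbon single bond becomes a double bond; the class of this step holds steps that start from one molecule, taken from a public data set and computed anew, that share one pattern of such changes with it. The sorting looks at the changing bonds and at which of them share an atom, at nothing beyond in the molecule; the members hold up to 10 non-hydrogen atoms.

The reactant is a single cyclic molecule with two opposite formal charges on neighbouring atoms. N7 holds the positive charge. Besides its bonds to C1 and C4, this nitrogen bears a methyl group and a cyano group. C1 holds the negative charge and bears one hydrogen. C4 bears one hydrogen and a primary amide group. Both N7 and C4 are drawn as stereocentres.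

The bond that breaks is N7-C4, and this opens the ring. C1-C4 rises to a double bond. The product is an open chain with no formal charges. Its new double bond carries the neutral nitrogen N7 on C1 and the amide group on C4, with one hydrogen on each of these carbons. The two stereocentres are gone, and the drawing gives the double bond a cis geometry, with N7 and the amide group on the same side.

In this class one molecule passes through the saddle point; its barriers here are measured from the minimum at the reactant end of the path, at B3LYP-D3(BJ)/def2-SVP, gas phase, on that level's own geometries and harmonic frequencies. To the electronic barrier is added the change in zero-point energy, the energy that a molecule's vibrations keep even at absolute zero. -1.5 kcal/mol: that is the correction of this step, whose barrier is 15.2 kcal/mol in electronic energy and 13.7 kcal/mol with zero-point energy. In the 74 steps counted for this class the median correction is -1.1 kcal/mol, four in five from -1.4 kcal/mol to -0.7 kcal/mol; this step's correction lies under that range. On a further step of the class take 1.1 kcal/mol off the electronic barrier and keep a margin of 0.4 kcal/mol: that held in at least four of five counted steps. What the median correction gives here, 14.1 kcal/mol, misses the computed 13.7 kcal/mol by 0.4 kcal/mol: inside the margin; the margin is the longer of that range's two sides from the median, so a step beyond the end nearer the median can still lie inside it.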